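`Clc1cccc(-c2noc(C3CN([C:8](=[O:7])[N:10]4[CH2:4][C@@H:5]([CH3:3])[O:1][C@H:6]([CH3:2])[CH2:9]4)C3)n2)c1`

I start with the rings. A chlorophenyl ring, with the chlorine meta to its link, is bonded to an oxadiazole. The oxadiazole is bonded through its other ring carbon to an azetidine. The azetidine nitrogen carries a carbonyl, C8, with O7 as its oxygen. C8 also holds N10, and N10 belongs to a morpholine. That makes a urea between the saturated rings. `Clc1cccc(-c2noc(C3CN([C:8](=[O:7])[N:10]4[CH2:4][C@@H:5]([CH3:3])[O:1][C@H:6]([CH3:2])[CH2:9]4)C3)n2)c1`

I look for what can move. Every bond stays in place, and start and end carry the same drawing. The step is a morpholine ring leaving its chair. I follow the ring atoms in order: C5-C4-N10-C9-C6-O1, with O1 bonded back to C5. C5 carries the methyl C3. C6 carries the methyl C2. Both methyl-bearing carbons flank O1, and C4 and C9 flank N10. N10 holds the whole urea arm, with the azetidine and the aromatic rings beyond it. My numbers come from one source. Behind both geometries and energies stands OrbMol v2 (a neural network potential).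

The drawing leaves things open. The stereocentres at C5 and C6 are fixed, yet where do the methyls stand in the chair? Must a chair with an axial methyl be the lower chair? What shape does the ring reach at the far end? Does the ring pucker deepen along the way? Does N10 keep its bonds in one plane, or does it fold? Does the urea arm tilt about N10-C8 at the top? And what does the climb cost?

I take the chair first. In the chair, C3 on C5 is equatorial and C2 on C6 is axial. A chair with an axial group need not be the lower of the ring's two chairs. Now I walk the whole path. The ring sets out as a chair and ends as a boat-like form. The ring's puckering amplitude moves from 0.56 Å through 0.56 Å in the transition structure to 0.72 Å. The potential aims to copy ωB97M-V/def2-TZVPD. I turn to the ring atom that bears the urea arm. In the chair the total of the bond angles around N10 is about 360°, at the transition state 359°, in the boat-like form about 360°. At the saddle point the tilt about N10-C8, counted from flat, comes to about 20°.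

Now I read the energies. Gas-phase electronic energy is meant, measured from the first minimum, unless noted. The step takes a climb of 9.2 kcal/mol in electronic energy to the saddle point and carries a barrier of 9.7 kcal/mol in free energy at 298 K, low modes treated after Grimme. The path was traced from one starting conformer. The second minimum sits 6.3 kcal/mol above the first in electronic energy. In free energy at 298 K, end minus start is 6.7 kcal/mol. The ring then faces a barrier of 2.9 kcal/mol in electronic energy for the way back. That closes my walk. Other ways out of this chair, and the other chair, were not computed.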